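Groups on the reacting atoms first, straight from the drawing: `CC(C)O[C:6](=[CH2:7])[CH2:2][O:5][C:3]#[N:1]>>CC(C)O[C:6]([CH2:7][N:1]=[C:3]=[O:5])=[CH2:2]`.

As drawn, from left to right, this step is a [3,3]-sigmatropic rearrangement of an allylic cyanate or thiocyanate to an isocyanate or isothiocyanate.

The reactant is an allylic cyanate. C6 holds the isopropoxy group through its oxygen, with C7 as the methylene end of its double bond and C2 as a methylene on its other side. C2 carries O5, and O5 carries the cyano group, where C3 is triple-bonded to N1. C2 and C7 each have two hydrogens, and C3 has none. At the saddle point the reacting atoms N1, C3, O5, C2, C6 and C7 form a ring of six atoms. N1-C7 forms, joining the cyano nitrogen to the methylene end of the alkene. O5-C2 breaks. C6-C7 drops to a single bond and C2-C6 rises to a double bond. N1-C3 drops to a double bond and C3-O5 rises to a double bond. The product is an allylic isocyanate, with C2 as the methylene end of its double bond and the nitrogen of the isocyanate group on C7.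

No structure was relaxed in a solvent model: each such model acts on the gas-phase geometries as they are; every barrier is taken from the reactant at its lowest located minimum; one level serves throughout, B3LYP-D3(BJ)/def2-SVP, and the energies are electronic. In a conductor-like polarizable continuum model of acetonitrile this step's barrier is 17.4 kcal/mol; in the SMD (solvation model based on density) continuum model of acetonitrile it is 16.8 kcal/mol; that makes a shift of -0.6 kcal/mol. Among the steps counted for the class, 384 in all, the median of the shifts is -0.7 kcal/mol, and -1.3 kcal/mol to -0.3 kcal/mol is the span of eight in ten; this step, itself counted, lies within that span. For a further step that belongs to this class, to get the barrier in the SMD model of acetonitrile, take 0.7 kcal/mol off the one in the conductor-like model of acetonitrile; the margin on that is 0.6 kcal/mol (so far does the span reach from its median); the margin tells how well the one model's barrier can stand in for the other's, nothing on either model's accuracy; at 0.6 kcal/mol the margin is over half of the median's 0.7 kcal/mol: the rule says which way the barrier shifts rather than how far. With this step's own numbers the rule reads 17.4 kcal/mol less 0.7 kcal/mol, or 16.7 kcal/mol, while the SMD model of acetonitrile gives 16.8 kcal/mol, so that 0.1 kcal/mol lies between the two, inside the margin; had nothing been taken off, 0.6 kcal/mol would lie between the two.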